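Looking at `C[C@:7]1([CH:5]=O)[CH:9]=[CH:8][CH:3]=[C:4]1C(=O)C(F)(F)F>>C[C:7]1=[C:4](C(=O)C(F)(F)F)[CH:3]=[CH:8][C@@H:9]1[CH:5]=O`, which bonds have to be made and broken, and what barrier does the calculation give for this step?

The bond C5-C9 has to be made and the bond C5-C7 has to be broken. As drawn, from left to right, this step is a [1,5]-sigmatropic shift of an acyl group around a cyclopentadiene ring.

Let us take the reactant slowly. It is a cyclopentadiene: a five-membered ring of carbon atoms with two carbon-carbon double bonds and one saturated ring carbon. Its ring atoms in order are C7, C9, C8, C3 and C4, and C4 is bonded back to C7. The double bonds are C9-C8 and C3-C4, and the single bond C8-C3 stands between them. C7 is the saturated carbon, and it bears four carbon neighbours: C9 and C4 in the ring, a methyl group, and C5. C5 is the carbonyl carbon of a formyl group, with one hydrogen and a double bond to oxygen. C9, C8 and C3 each bear one hydrogen. C4 bears a trifluoroacetyl group, a carbonyl carbon with a trifluoromethyl group on it, and that group stays as drawn on both sides of the arrow.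

The formyl group passes from C7 to the neighbouring ring carbon C9. The ring double bonds change places with it: C7-C4 rises to a double bond and C8-C3 rises to a double bond, while C9-C8 drops to a single bond and C3-C4 drops to a single bond. In the product `C[C:7]1=[C:4](C(=O)C(F)(F)F)[CH:3]=[CH:8][C@@H:9]1[CH:5]=O`, C9 is the new saturated ring carbon, bearing the formyl group and one hydrogen, and the new C7-C4 double bond joins the carbon with the methyl group to the carbon with the trifluoroacetyl group.

Both barriers are electronic energies in the gas phase, counted from the reactant at its lowest located minimum, on geometries from B3LYP-D3(BJ)/def2-SVP. From B3LYP-D3(BJ)/def2-SVP to B3LYP-D3(BJ)/def2-TZVP this step's barrier goes from 14.4 kcal/mol to 14.1 kcal/mol: by -0.3 kcal/mol. The 136 steps of its class computed alike show +0.3 kcal/mol in the median for that change, eight of ten between -0.4 kcal/mol and +0.8 kcal/mol: this step lies inside that span. A small median move, +0.3 kcal/mol: what counts on a next step of this class computed alike is the allowance, 0.7 kcal/mol around the barrier at B3LYP-D3(BJ)/def2-SVP with the median added: it held in eight of ten or more of these steps. For this step too the sum came within the allowance: 14.7 kcal/mol, 0.6 kcal/mol from its barrier at B3LYP-D3(BJ)/def2-TZVP; with nothing added the two barriers lie 0.3 kcal/mol apart; this step is itself among the 136 steps counted.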